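Bonds to make and break in `CCO[CH2:3][C:8][Cl:9]>>CCO/[CH:3]=[CH:8]\[Cl:9]`: H3-C8 to make, H3-C3 to break. The step drawn here, read from left to right, is a 1,2-shift of hydrogen in a singlet carbene.

Start with the left side. It is an open chain of neutral atoms, with no ring anywhere. An ethyl group sits on the ether oxygen, and that oxygen sits on C3. C3 carries four single bonds: one to the oxygen, one to C8, one to H3, and one to a second hydrogen that has no label. C8 is the carbene carbon. It carries two bonds, one to C3 and one to Cl9, and no hydrogen at all. So the reacting pair is a carbon with two hydrogens and an oxygen on it, joined to a carbon with a chlorine on it and nothing further.

Nothing enters and nothing leaves: one molecule stands on the left, one on the right, with the same atoms in both. H3 is the atom that changes partner. It starts on C3 and ends on the adjacent carbon, C8. The ethyl group and the ether oxygen are bystanders, and no bond of theirs changes. The unnamed hydrogen stays on C3, and Cl9 stays on C8 on both sides of the arrow.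

New on the right are H3-C8 and the double bond: C3-C8, single on the left, rises to a double bond. C3 now bears the ethoxy group and one hydrogen. C8 now bears Cl9 and the former H3. As drawn, the ethoxy group and Cl9 stand on the same side of that double bond.

In this class one molecule passes through the saddle point; level, geometries and harmonic frequencies: B3LYP-D3(BJ)/def2-SVP, gas phase; both barriers count from the reactant at its lowest located minimum. The energy that vibrations keep at absolute zero, the zero-point energy, differs between starting point and saddle point: that difference is added. A correction of -1.4 kcal/mol leads from 5.0 kcal/mol in electronic energy to 3.6 kcal/mol with zero-point energy. 117 reactions counted for the class: a median correction of -2.0 kcal/mol, four in five between -2.6 kcal/mol and -1.6 kcal/mol. For a further reaction of the class: its electronic barrier less 2.0 kcal/mol, margin 0.6 kcal/mol: enough in at least four of five counted reactions. 5.0 kcal/mol less 2.0 kcal/mol leaves 3.0 kcal/mol; computed: 3.6 kcal/mol; the gap, 0.6 kcal/mol, lies inside the margin.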